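Which bonds have to be made and which change their order in `CCC(C)=[C:6]=[O:8].CC(C)[CH:9]=[C:4]=O>>CC/C(C)=[C:6]1\[O:8][C:4](=O)[C@@H:9]1C(C)C`, and what barrier belongs to this step? As drawn, from left to right, this step is a [2+2] cycloaddition of two ketenes to a 4-alkylidene beta-lactone (the diketene type). Two bonds have to be made, C9-C6 and C4-O8. Two further bonds change in the same step: C9-C4 drops to a single bond, and C6-O8 drops to a single bond. One ketene brings C6 and O8. C6 is doubly bonded to O8 and, on its other side, to an unlabelled carbon that carries an ethyl group and a methyl group and no hydrogen. The other ketene brings C9 and C4. C4 is doubly bonded to C9 and to an unlabelled oxygen, and C9 carries an isopropyl group and one hydrogen. The ethyl-methyl ketene thus reacts through its carbon-oxygen double bond, at C6 and O8, and the isopropyl ketene reacts through its carbon-carbon double bond, at C9 and C4. The other double bond of each ketene stays as drawn: the one from C6 to the carbon with the ethyl and methyl groups, and the one from C4 to its unlabelled oxygen. The product has one new ring, four-membered, running C6, O8, C4, C9 and closed by C9-C6 and C4-O8: O8 now links C6 and C4 as a ring oxygen, C6 bears an exocyclic double bond, C4 is a carbonyl carbon, and C9, still with its isopropyl group and hydrogen, is a stereocentre as drawn. On geometries from B3LYP-D3(BJ)/def2-SVP throughout: electronic energies in the gas phase, with barriers from the separated molecules. This step's barrier is 20.4 kcal/mol at B3LYP-D3(BJ)/def2-SVP and 22.6 kcal/mol at B3LYP-D3(BJ)/def2-TZVP: it moves by +2.2 kcal/mol. Over 266 steps of the class, computed alike, that change has a median of +2.5 kcal/mol; its middle eight tenths run from +1.2 kcal/mol to +3.4 kcal/mol: this step lies inside that span. For a next step of this class computed alike: add the class's median to the barrier at B3LYP-D3(BJ)/def2-SVP and allow for 1.3 kcal/mol: so near the sum came to the barrier at B3LYP-D3(BJ)/def2-TZVP in eight of ten or more of these steps. This step's own sum, 22.9 kcal/mol, misses its barrier at B3LYP-D3(BJ)/def2-TZVP by 0.3 kcal/mol: within the allowance.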